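Student: How high is the barrier when `CC(CC(=O)O)OO` splits into `C=CC` and `O=C(O)OO`, and what does the saddle point look like?

Tutor: Let me begin with what a forecaster thought who saw only the structures. The forecaster pictured a carboxyl group handed over from carbon to the hydroperoxy oxygen while the alkene is released. Here is the reaction with its labels: `C[CH:6]([O:8]O)[CH2:4][C:3](=O)O>>C[CH:6]=[CH2:4].O=[C:3](O)[O:8]O`. Between the reactant and the products, C4-C3 breaks and C6-O8 breaks, C3-O8 forms, and C6-C4 rises to a double bond. The four reacting atoms C3, C4, C6 and O8 make up a ring of four atoms at the transition state.

On the barrier, the forecaster reasoned that an exchange of bonds within so small a ring would have poor orbital overlap. It expected a very high barrier for that reason. The forecaster thought that nothing in the molecule would strongly support charge or radical character. It also reasoned that the lone pairs on O8 could attack the somewhat electrophilic carboxyl carbon, and that this should take a little off the barrier.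

On the geometry, the forecaster argued that O8 would have to leave C6 in order to reach C3. It therefore expected C6-O8 to be stretched substantially at the saddle point. The new contact C3-O8 was expected to be fairly developed, with the carboxyl carbon pictured as a bridge between C4 and O8. From the energy cost it assumed for the reaction and from the stretched breaking bonds, the forecaster concluded that the transition state would be late.

Bond orders (Wiberg, IAO basis) and IAO charges are ours, at B3LYP-D3(BJ)/def2-SVP on the geometries of the RGD1 data set. The saddle point and the energies are that set's own: electronic energies at B3LYP-D3/TZVP in the gas phase, each side as the set optimised it, each molecule on its own. The set assigned the saddle point to this reaction with a trained classifier, and it reports no path followed from it at a DFT level.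

Now the picture at the saddle point, one bond after the other. For the bond that forms, the optimised structure has a C3-O8 distance of 1.62 Å at the transition state. On that length: the forecast of 1.80 Å for C3-O8 is 0.18 Å longer than the calculated value. The carbon-oxygen bond that breaks comes next, and the same structure shows a C6-O8 distance of 2.05 Å. The forecast of 2.10 Å for C6-O8 is 0.05 Å longer than the calculated value and counts as a hit. The carbon-carbon bond that breaks completes the ring, with a C4-C3 distance of 1.88 Å.

Lengths say where the atoms stand; bond orders say what remains between them. The analysis assigns a C3-O8 bond order of 0.62 and a C6-O8 bond order of 0.29. The two carbon-carbon bonds of the ring carry a C4-C3 bond order of 0.50 and a C6-C4 bond order of 1.33. Setting the two breaking bonds side by side, the bond order of C4-C3 at the transition state, 0.50, is larger than that of C6-O8, 0.29.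

How far has each bond come, as a share of its change between reactant and products? For the two breaking bonds, C6-O8 has made 69% of its change in bond order at the transition state, and C4-C3 has made 48% of its change in bond order. For the forming one, C3-O8 has made 61% of its change in bond order. Over the whole ring, on average the three forming and breaking bonds stand at 59% of their change in bond order. As for the position of the saddle point, the blind forecast that the transition state would be late does not hold: this is a central transition state.

The energies come last. The step has a 21.8 kcal/mol reaction energy. For the way back the data set has a 42.8 kcal/mol reverse barrier above the separate products. In the forward direction, which is what you asked about, the calculation finds a 64.6 kcal/mol barrier above the reactant. The blind forecast of 85.0 kcal/mol for the barrier lies 20.4 kcal/mol over the calculated value.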